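How high is the barrier of the step `[N-:7]=[N+:4]=[O:2].CCC/[CH:8]=[CH:1]/C>>CCC[C@@H:8]1[O:2][N:4]=[N:7][C@H:1]1C`, and what does its transition state look like?

On seeing the structures the forecaster thought that the dipole was strongly unsymmetrical and expected the two distances at the saddle point to differ noticeably.

The step drawn here, read from left to right, is a 1,3-dipolar cycloaddition of nitrous oxide to an alkene.

Partner A is `[N-:7]=[N+:4]=[O:2]`, which bears O2, N4 and N7, and partner B is `C/[CH:1]=[CH:8]/CCC`, which bears C1 and C8. In partner A as drawn, N4 stands in the middle with a formal positive charge, and N7 at the end carries a formal negative charge. In partner B, C1 bears the methyl group and C8 bears the propyl group. Read from the labels, O2-C8 forms at one end of the alkene and N7-C1 forms at the other. In the drawn product O2-N4 drops to a single bond, and C8-C1 drops to a single bond. The link between N4 and N7 is drawn double on both sides. The product ring has five atoms, namely O2, N4, N7, C1 and C8.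

The forecaster reasoned that N7 carried most of the frontier orbital amplitude and would engage first. It thought that the oxygen end would be reluctant and would trail behind. It expected N7-C1 to be fairly well developed at the saddle point, while O2-C8 would still be long. The forecaster reasoned that the two alkene ends bore similar alkyl groups and that the difference between the bonds came from the dipole. The forecaster judged the dipole to be a very weak one. It expected a poor orbital match and a loss of the dipole's stabilization on the way to the saddle point. The forecaster inferred a sluggish step from these two costs. The forecaster concluded that such a barrier would put the transition state in the middle of the path.

How far apart do the reacting atoms stand at the saddle point? At the nitrogen end, the product ring has N7-C1 measuring 1.48 Å at the product end of the path, and the optimised saddle point has N7-C1 measuring 2.02 Å at the transition state. The forecast of 2.05 Å for N7-C1 is 0.03 Å longer than the calculated value and counts as a hit.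

At the oxygen end, the ring of the product has O2-C8 measuring 1.44 Å at the product end of the path, and the same saddle point has O2-C8 measuring 2.11 Å at the transition state. The forecast of 2.35 Å for O2-C8 is 0.24 Å longer than the calculated value.

Bond orders are the next measure, and the charges are IAO charges and the bond orders are of Wiberg's kind, in the IAO basis, at B3LYP-D3(BJ)/def2-SVP. The two new ring bonds appear in the calculation with a bond order of 0.43 for N7-C1 at the transition state and a bond order of 0.32 for O2-C8. The bonds of the old skeleton stand at a bond order of 1.39 for O2-N4, a bond order of 1.47 for C8-C1 and a bond order of 2.09 for N7-N4. N7-C1 has made 44% of its change in bond order, and O2-C8 has made 34% of its change in bond order. On average the two forming bonds stand at 39% of their change in bond order, with a synchronicity of 0.88 at the transition state.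

Now the place of the saddle point on the path: the blind forecast that the transition state would be central does not hold: the transition state is early. In the calculation, the path runs in one stage.

What happens to the charge of the two molecules on the way up? In the computed structures, partner A has taken up 0.19 e of charge at the transition state, and partner B has given up 0.19 e of charge at the transition state. On the alkene, C8 carries -0.14 e on C8 at the reactant end of the path and -0.06 e on C8 at the transition state.

Which frontier orbitals face each other across the narrower gap? The gap from the HOMO of partner A to the LUMO of partner B at B3LYP-D3(BJ)/def2-SVP, 10.0 eV, is larger than the gap from the HOMO of partner B to the LUMO of partner A at B3LYP-D3(BJ)/def2-SVP, 6.1 eV.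

The energy of the step remains to be answered. Unless something else is named, an energy here is an electronic energy at ωB97M-V/def2-TZVP on geometries from B3LYP-D3(BJ)/def2-SVP in the gas phase and a barrier is counted from the complex of the two partners.

What does it cost to bend the two molecules into their saddle-point shapes, and what comes back from their contact? The 34.7 kcal/mol of electronic energy to distort partner A, the 9.3 kcal/mol of electronic energy to distort partner B and the electronic interaction energy of -21.1 kcal/mol between them add up to the barrier of 22.9 kcal/mol in electronic energy above the separated molecules at B3LYP-D3(BJ)/def2-SVP in the gas phase.

What does a surrounding continuum do to that figure? The barrier, counted from the separated molecules, falls by 1.5 kcal/mol on the way from the gas phase into the SMD (solvation model based on density) continuum model of acetonitrile, at B3LYP-D3(BJ)/def2-SVP, in electronic energy. The barrier, counted from the separated molecules, moves by 0.7 kcal/mol on the way from the gas phase into the SMD (solvation model based on density) continuum model of toluene, at B3LYP-D3(BJ)/def2-SVP, in electronic energy: the two values count as about the same.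

Across the whole step the calculation arrives at a -11.8 kcal/mol reaction energy at ωB97M-V/def2-TZVP//B3LYP-D3(BJ)/def2-SVP in the gas phase, in electronic energy, between the minima at the two ends of the path.

For the barrier asked about in the question, the calculation gives a barrier of 30.9 kcal/mol at ωB97M-V/def2-TZVP//B3LYP-D3(BJ)/def2-SVP in the gas phase, in electronic energy, above the complex of the two partners. The blind forecast of 27.0 kcal/mol for the barrier in electronic energy above the complex of the two partners at ωB97M-V/def2-TZVP//B3LYP-D3(BJ)/def2-SVP in the gas phase lies 3.9 kcal/mol under the calculated value.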